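Bonds to make and break in this step, `N[C:5](=[O:4])[C:8](=O)[C:1](N)=O>>N[C:5]([O:4][C:1](N)=O)=[C:8]=O`: C1-O4 has to form and C8-C1 has to break. By its class are meant the steps of two public data sets, computed anew, that share its pattern of bonds formed, broken and changed in order between the same elements.

The reactant is one open chain of three carbonyl carbons, C5, C8 and C1, with C8 in the middle. C8 is a ketone carbon: it carries its own doubly bonded oxygen and is singly bonded to C5 on one side and to C1 on the other. C5 and C1 are both amide carbons. Each bears an amino group and a doubly bonded oxygen, and the oxygen on C5 is O4. So the molecule is a diamide with a ketone between its two amide groups. Its two ends are identical as drawn, and the labels pick out one of them as the end that gets cut off.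

Four atoms react: C1, O4, C5 and C8. C1 leaves C8 with its amino group and its doubly bonded oxygen still on it, and it takes O4 as its new partner. C5-O4 drops to a single bond, and C8-C5 rises to a double bond. C8 keeps its own oxygen, both amino groups stay where they are, and no hydrogen shifts. In the calculation the reacting atoms make a ring of four atoms at the saddle point.

The product is an isomer of the reactant, and what is new in it is a ketene with a carbamate group on its substituted carbon. C8 now bears only C5 and its oxygen, C5 bears C8, the amino group and O4, and C1 bears O4, its amino group and its doubly bonded oxygen.

Both barriers are electronic energies in the gas phase, counted from the minimum at the reactant end of the path, on geometries from B3LYP-D3(BJ)/def2-SVP. 69.2 kcal/mol at M06-2X/def2-TZVP, 68.5 kcal/mol at ωB97M-V/def2-TZVP: this step's barrier moves by -0.7 kcal/mol between the two. Eight of ten of the 241 steps of its class computed alike show a move between -1.3 kcal/mol and +0.7 kcal/mol, with a median of -0.4 kcal/mol: this step lies inside that span. Between M06-2X/def2-TZVP and ωB97M-V/def2-TZVP the class's median move is small, -0.4 kcal/mol: on a next step of this class computed alike it is the allowance that counts: 1.1 kcal/mol around the barrier at M06-2X/def2-TZVP with the median added, as in eight of ten or more of these steps. For this step the sum is 68.8 kcal/mol and the barrier at ωB97M-V/def2-TZVP 68.5 kcal/mol: 0.3 kcal/mol apart, within the allowance; taken as it is, the barrier at M06-2X/def2-TZVP misses that at ωB97M-V/def2-TZVP by 0.7 kcal/mol; this step is itself among the 241 steps counted.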